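`Cl[C:7]#[N+:5][O-:9].C[C:6](C)=[S:2]>>C[C:6]1(C)[O:9][N:5]=[C:7](Cl)[S:2]1`

`Br[C:7]#[N+:5][O-:9].C[C:6](C)=[S:2]>>C[C:6]1(C)[O:9][N:5]=[C:7](Br)[S:2]1`

One class holds both reactions shown: taken from left to right as drawn, either one is a 1,3-dipolar cycloaddition of a nitrile oxide to a thiocarbonyl group.

One atom separates the two drawings: the chloro member carries chlorine on C7, and the bromo member carries bromine there. In each member the left-hand side holds two separate molecules. One is the nitrile oxide, in which C7 is triply bonded to N5, with N5 bonded to O9 and formal charges on those two atoms. The other is the thiocarbonyl partner, in which C6 bears two methyl groups and is double-bonded to S2. The right-hand side holds one uncharged molecule, a five-membered ring of C6, O9, N5, C7 and S2. Two bonds form, C7-S2 and O9-C6, and none is lost outright. C7-N5 drops to a double bond, and S2-C6 drops to a single bond. The halogen stands directly on C7, an atom whose bonds change, on both sides of each reaction.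

What is compared throughout is the electronic reaction energy in the gas phase; either member's reaction energy is a difference between the separate, relaxed molecules of the two sides: right-hand side less left-hand side; the four numbers rest on the structures optimised at B3LYP-D3(BJ)/def2-SVP; reaction energies are ranked with their signs, the more negative being the lower, and not ranked at 1.0 kcal/mol or less apart.

For the reaction energy at M06-2X/def2-TZVP the calculation returns -53.7 kcal/mol for the chloro member and -51.1 kcal/mol for the bromo member, so that the chloro member lies 2.6 kcal/mol lower.

At ωB97M-V/def2-TZVP the reaction energy of the chloro member is -57.1 kcal/mol and that of the bromo member -54.4 kcal/mol; the chloro member's reaction energy is the lower of the two, by 2.7 kcal/mol.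

Run the bromo member's reaction forwards and the chloro member's backwards, on paper: the energy of that exchange is the bromo member's reaction energy less the chloro member's.

Putting ωB97M-V/def2-TZVP in place of M06-2X/def2-TZVP shifts the chloro member's reaction energy by -3.4 kcal/mol and the bromo member's by -3.3 kcal/mol; the difference between the two changes by 0.1 kcal/mol, from +2.6 kcal/mol to +2.7 kcal/mol.

In this class, where 83 pairs of 59 reactions are counted, this change of level shifts a reaction energy by 3.0 kcal/mol and the difference within a pair by 0.9 kcal/mol, median sizes; in eight pairs out of ten the difference changes by at most 1.2 kcal/mol; ranking is possible at M06-2X/def2-TZVP for 56 pairs: at ωB97M-V/def2-TZVP the ranking comes out the same in 53, opposite in none, too close to call in 3; this pair was itself counted.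

If a further pair from the class is to be judged, estimate the difference at ωB97M-V/def2-TZVP by the one at M06-2X/def2-TZVP; eight times out of ten the two lie within 1.2 kcal/mol; the ranking is kept in 53 of 56 ranked pairs; single reaction energies are shifted at least twice as much, 3.0 kcal/mol against 0.9 kcal/mol in the median; whether either level is right in itself, these counts do not say.

For this pair the rule is off by 0.1 kcal/mol, a miss within the 1.2 kcal/mol that covers eight pairs in ten; and the chloro member keeps the lower reaction energy from M06-2X/def2-TZVP to ωB97M-V/def2-TZVP.

How often such an estimate holds was counted on some computed cases of the class; for further cases it may hold less often.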